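In `Fc1ccc([C:1]#[N+:8][CH2-:5])cc1.c1cncc([C:4]#[CH:9])c1>>Fc1ccc([C:1]2=[N:8][CH2:5][C:4](c3cccnc3)=[CH:9]2)cc1` two bonds have to be made, C1-C9 and C5-C4, and no bond is drawn as breaking. C9-C4 and C1-N8 each stand as a triple bond on the left and as a double bond on the right. In `[CH2-:5][N+:8]#[C:1]c1ccc(F)cc1`, C1 bears the fluorinated benzene ring, N8 carries the formal positive charge, and the methylene end C5 carries the formal negative charge. In `[CH:9]#[C:4]c1cccnc1`, C4 bears the pyridine ring and C9 bears a hydrogen. The product `Fc1ccc(C2=NCC(c3cccnc3)=C2)cc1` contains a five-membered ring with one nitrogen atom. The step drawn here, read from left to right, is a 1,3-dipolar cycloaddition of a nitrile ylide to an alkyne.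

How high is the barrier of this step? Does its number stay put from one kind of energy to the next? From which starting point is it counted?

For the numbers of this step, the level is ωB97M-V/def2-TZVP//B3LYP-D3(BJ)/def2-SVP in the gas phase, the energies are given in electronic energy and a barrier is counted from the separated molecules, unless something else is named. On that footing the step faces an 8.0 kcal/mol barrier above the separated molecules, in electronic energy at ωB97M-V/def2-TZVP//B3LYP-D3(BJ)/def2-SVP in the gas phase. Zero-point energy is the vibrational energy that a molecule keeps even in its lowest vibrational state. With this term included, the step faces an 8.5 kcal/mol barrier above the separated molecules, in electronic energy with zero-point energy at ωB97M-V/def2-TZVP//B3LYP-D3(BJ)/def2-SVP in the gas phase. Enthalpy is the next kind of energy, and here the step faces an 8.5 kcal/mol barrier above the separated molecules, in enthalpy at ωB97M-V/def2-TZVP//B3LYP-D3(BJ)/def2-SVP in the gas phase. Free energy comes next, as a 19.4 kcal/mol barrier above the separated molecules, in free energy (harmonic, 1 atm) at ωB97M-V/def2-TZVP//B3LYP-D3(BJ)/def2-SVP in the gas phase. The barrier, counted from the separated molecules, rises by 11.4 kcal/mol when free energy (harmonic, 1 atm) takes the place of electronic energy at B3LYP-D3(BJ)/def2-SVP in the gas phase. The treatment of low modes enters with a 21.6 kcal/mol barrier above the separated molecules, in free energy (low modes after Grimme, 1 atm) at ωB97M-V/def2-TZVP//B3LYP-D3(BJ)/def2-SVP in the gas phase. The standard state is the remaining variable: the harmonic treatment yields a 17.5 kcal/mol barrier above the separated molecules, in free energy (harmonic, 1 M) at ωB97M-V/def2-TZVP//B3LYP-D3(BJ)/def2-SVP in the gas phase, and the low-mode treatment yields a 19.7 kcal/mol barrier above the separated molecules, in free energy (low modes after Grimme, 1 M) at ωB97M-V/def2-TZVP//B3LYP-D3(BJ)/def2-SVP in the gas phase.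

Up to here every count has started from the separated molecules. The two partners also form a complex, and that minimum is a second starting point. Counted from it, the step faces a 12.0 kcal/mol barrier above the complex of the two partners, in electronic energy at ωB97M-V/def2-TZVP//B3LYP-D3(BJ)/def2-SVP in the gas phase. The enthalpy count from the same complex comes to an 11.0 kcal/mol barrier above the complex of the two partners, in enthalpy at ωB97M-V/def2-TZVP//B3LYP-D3(BJ)/def2-SVP in the gas phase. Free energy yields a 15.0 kcal/mol barrier above the complex of the two partners, in free energy (harmonic, 1 atm) at ωB97M-V/def2-TZVP//B3LYP-D3(BJ)/def2-SVP in the gas phase. With the low modes treated after Grimme, the count stands at a 13.6 kcal/mol barrier above the complex of the two partners, in free energy (low modes after Grimme, 1 atm) at ωB97M-V/def2-TZVP//B3LYP-D3(BJ)/def2-SVP in the gas phase. How far apart do the two zeros lie? Counted from the complex of the two partners the barrier in electronic energy at B3LYP-D3(BJ)/def2-SVP in the gas phase is 4.9 kcal/mol higher than counted from the separated molecules. Keep basis-set superposition in mind: with a double-zeta basis, partners that sit close use each other's basis functions, so the complex and the saddle point both come out a few kcal/mol too low relative to the separated molecules.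

Where does the step lead? The step has a -92.9 kcal/mol reaction energy between the minima at the two ends of the path, in electronic energy at ωB97M-V/def2-TZVP//B3LYP-D3(BJ)/def2-SVP in the gas phase. The path has a -89.3 kcal/mol reaction energy between the minima at the two ends of the path, in electronic energy at B3LYP-D3(BJ)/def2-SVP in the gas phase.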